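The bonds to be made and broken can be read from the atom labels of `COC(=O)[CH:3]=[N+:5]=[N-:8].CS[CH:7]=[CH2:2]>>COC(=O)[C@H:3]1[N:5]=[N:8][C@H:7](SC)[CH2:2]1`. The step drawn here, read from left to right, is a 1,3-dipolar cycloaddition of a diazo compound to an alkene. The left side holds two molecules. One is the diazo compound `COC(=O)[CH:3]=[N+:5]=[N-:8]`, a methyl ester whose C3 carries one hydrogen, the ester carbonyl carbon and a double bond to N5; N5 bears the formal positive charge and N8, at the chain end, the formal negative charge. The other is the alkene `[CH2:2]=[CH:7]SC`, in which C7 carries one hydrogen and a sulfur atom with its methyl group, and C2 is the methylene end. The right side holds one molecule, `COC(=O)[C@@H:3]1[CH2:2][C@@H:7](SC)[N:8]=[N:5]1`. Two bonds form: C3-C2 and N8-C7. Neither has a partner bond that is lost outright: C3-N5 drops to a single bond, as does C2-C7. The new ring has five atoms: C2, a methylene link, stands between C3, with the ester group, and C7, with the methylthio group, while N5 and N8 complete the ring and their formal charges are gone. C3 and C7 are stereocentres, each drawn with a defined configuration. Each reaction energy is taken between the separate, relaxed molecules of the two sides; both levels are run on one set of geometries, from B3LYP-D3(BJ)/def2-SVP; the energies are electronic, in the gas phase. The reaction energy of this step is -27.5 kcal/mol at B3LYP-D3(BJ)/def2-SVP, -33.1 kcal/mol at ωB97M-V/def2-TZVP: a shift of -5.6 kcal/mol. Within the class, over 719 counted steps, the shift has its median at -5.9 kcal/mol; -7.4 kcal/mol to -4.4 kcal/mol holds eight of ten; this step is among those counted and lies inside that span. For a further step of this class, the reaction energy at ωB97M-V/def2-TZVP is estimated as the one at B3LYP-D3(BJ)/def2-SVP less 5.9 kcal/mol, with a margin of 1.5 kcal/mol, as far as that span reaches from the median; it is the shift's spread that the margin measures: how near either level comes to the true value is another matter. Worked on this step, -27.5 kcal/mol less 5.9 kcal/mol makes -33.4 kcal/mol; the calculation at ωB97M-V/def2-TZVP has -33.1 kcal/mol, a gap of 0.3 kcal/mol, inside the margin.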